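Let us begin with what the forecaster could see, and what not. It saw the reactant `O=[CH:7][C:6](=O)[NH:4]CO` and the two products, `O=[C:6]=[N:4]CO` and `O=[CH2:7]`, and it was told which bonds change. It saw no energy, no length and no bond order from the calculation. You can read the same things off the drawings. H4 sits on N4 in the reactant and on C7 in the product. C7-H4 forms, N4-H4 breaks, and C6-C7 breaks. The reacting atoms H4, N4, C6 and C7 make a ring of four atoms at the transition state.

How did the reasoning go from there? The forecaster reasoned that a hydrogen handed over inside so small a ring would meet a bent arrangement at H4, and that this should make the barrier costly. It expected a further cost from giving up the stabilisation of the amide group. Against that, the forecaster thought the formyl fragment could take up negative charge as it detaches, and that the cumulated system of the product should form smoothly. The forecaster judged that the bond between the two carbonyl carbons should be weak, and that this should bring the barrier toward the bottom of the range it had in mind for related eliminations.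

And the geometry? The forecaster argued that the formyl fragment would have to detach before it could accept H4, so the hydrogen should be shared between N4 and C7. It expected both distances to H4 to be stretched beyond their bonded values. With the hydrogen shared and the carbon-carbon bond stretched, the forecaster concluded that the transition state would be central.

The energies are electronic energies at B3LYP-D3/TZVP in the gas phase, each side as the set optimised it, each molecule on its own: the energies and the saddle point come from the RGD1 data set, which assigned the saddle point to this reaction with a trained classifier and reports no path followed from it at a DFT level. Ours are the bond orders (Wiberg, IAO basis) and the IAO charges, at B3LYP-D3(BJ)/def2-SVP on the set's geometries.

Now take the hydrogen, one side at a time. On the carbon side, the optimised saddle point has C7-H4 at 1.46 Å at the transition state, and the forecast of 1.40 Å for C7-H4 came out 0.06 Å too short, which counts as a hit. What about the side that H4 belongs to in the reactant? There you find N4-H4 at 1.30 Å at the transition state; on this distance, the forecast of 1.33 Å for N4-H4 came out 0.03 Å too long, which counts as a hit. The third side of the ring to ask about is the carbon-carbon bond, and the calculation places C6-C7 at 2.09 Å.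

Lengths are one measure; bond orders are another. The two bonds to H4 carry a C7-H4 bond order of 0.33 and an N4-H4 bond order of 0.38. The fourth side of the ring shows an N4-C6 bond order of 1.52. How far has each bond come? In shares of the change between reactant and product, C7-H4 has made 36% of its change in bond order, and N4-H4 has made 57% of its change in bond order. For the heavy-atom bond, C6-C7 has made 67% of its change in bond order. On average the three forming and breaking bonds stand at 53% of their change in bond order. As to the look of the saddle point as a whole, the blind forecast that the transition state would be central holds: this is a central transition state.

That leaves the energies. Comparing the two sides, the computed energies give a reaction energy that comes to 24.6 kcal/mol. For the back reaction you have a 65.7 kcal/mol reverse barrier above the separate products. And how high is the forward climb? The saddle point stands for a barrier above the reactant that comes to 90.2 kcal/mol. The blind forecast of 64.0 kcal/mol for the barrier came out 26.2 kcal/mol too low.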